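`CC(=O)[CH:2]=[N+:4]=[N-:7].CCO[C:5]#[CH:1]>>CCO[C:5]1=[CH:1][C@H:2](C(C)=O)[N:4]=[N:7]1`

`[CH2:2]=[N+:4]=[N-:7].CCO[C:5]#[CH:1]>>CCO[C:5]1=[CH:1][CH2:2][N:4]=[N:7]1`

The two reactions drawn here belong to one class: read from left to right, each is a 1,3-dipolar cycloaddition of a diazo compound to an alkyne.

The single change between the two structures sits on C2 of the diazo compound: the acetyl member has an acetyl group there, joined through its carbonyl carbon, and the hydrogen member has a hydrogen in that place. The diazo partner is diazoacetone in the acetyl member and diazomethane in the hydrogen member. In both, C2 is double-bonded to N4 and N4 to the end nitrogen N7, with the formal plus charge on N4 and the formal minus charge on N7. The other partner is the same in both members: ethoxyacetylene, whose triple bond C1-C5 has a hydrogen on C1 and the ethoxy group on C5. Two bonds form in each member, C2-C1 and N7-C5, and no two atoms joined at the start come apart. C2-N4 drops to a single bond, and C1-C5 drops to a double bond. The changed group stands directly on a reacting atom, C2, which takes on the new bond to C1. Each product is a neutral ring of five atoms, C1, C2, N4, N7 and C5, with a double bond between the two nitrogens and another between C1 and C5. The ethoxy group stays on C5. In the acetyl member's product C2 carries the acetyl group and one hydrogen; in the hydrogen member's product C2 is a methylene carbon.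

Two barriers that lie 1.0 kcal/mol or less apart count as too close to call; a barrier means, for both members, the height above the separated molecules; each structure is the one optimised at B3LYP-D3(BJ)/def2-SVP, whatever the level of its energy; the kind of energy and the medium stay the same throughout: electronic energy, in the gas phase.

The acetyl member comes to a barrier of 20.9 kcal/mol at B3LYP/def2-SVP, the hydrogen member to one of 18.9 kcal/mol, a gap of 2.0 kcal/mol with the hydrogen member as the lower.

For the acetyl member the barrier at B3LYP-D3(BJ)/def2-SVP is 14.9 kcal/mol, for the hydrogen member it is 14.0 kcal/mol; with 0.9 kcal/mol between the two, the barriers are too close to call.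

Going from B3LYP/def2-SVP to B3LYP-D3(BJ)/def2-SVP, the barrier of the acetyl member moves by -6.0 kcal/mol, that of the hydrogen member by -4.9 kcal/mol: the gap (the hydrogen member's barrier less the acetyl member's) goes from -2.0 kcal/mol to -0.9 kcal/mol and so moves by 1.1 kcal/mol.

For the 327 pairs counted in this class, which 313 reactions make up, by size, the median move is 6.9 kcal/mol for a barrier and 0.7 kcal/mol for a gap, and eight gaps of ten move by 1.8 kcal/mol or less; where the gap is called at B3LYP/def2-SVP, in 238 pairs, the order holds at B3LYP-D3(BJ)/def2-SVP in 184, turns in 11 and is too close to call in 43; this pair is one of those counted.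

If a further pair of this class is in question, carry the gap over from B3LYP/def2-SVP to B3LYP-D3(BJ)/def2-SVP unchanged and allow 1.8 kcal/mol, which covers eight cases of ten; a single barrier is another matter: its median move, 6.9 kcal/mol, is at least twice the gap's, 0.7 kcal/mol; these numbers leave aside how near either level comes to the truth.

With 1.1 kcal/mol, the move of this pair's gap lies within the 1.8 kcal/mol that eight of ten keep; and the order that is called at B3LYP/def2-SVP cannot be called at B3LYP-D3(BJ)/def2-SVP.

How often such an estimate holds was counted on some computed cases of the class; for further cases it may hold less often.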